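The bonds to be made in `Fc1cc(F)cc([C:2]([CH:5]=[C:10]=[O:9])=[O:4])c1.C[CH:8]=[O:7]>>C[C@H:8]1[O:4][C:2](c2cc(F)cc(F)c2)=[CH:5][C:10](=[O:9])[O:7]1` are O4-C8 and C10-O7, and no bond between two atoms is lost outright. As drawn, from left to right, this step is a [4+2] cycloaddition of an alpha-oxoketene with a carbonyl compound to a 1,3-dioxin-4-one. In the alpha-oxoketene `[O:9]=[C:10]=[CH:5][C:2](=[O:4])c1cc(F)cc(F)c1`, C2 is doubly bonded to O4 and singly bonded to C5, C5 is doubly bonded to C10, and C10 is doubly bonded to O9, which completes the ketene unit. C2 carries a phenyl ring with fluorine atoms at both meta positions, and C5 carries one hydrogen. The carbonyl compound `C[CH:8]=[O:7]` is an aldehyde: C8 is doubly bonded to O7 and carries a methyl group and one hydrogen. The product `C[C@@H:8]1[O:7][C:10](=[O:9])[CH:5]=[C:2](c2cc(F)cc(F)c2)[O:4]1` contains a six-membered ring of O4, C2, C5, C10, O7 and C8. The new O4-C8 bond joins the oxygen on C2 to the aldehyde carbon, and the new C10-O7 bond joins the central carbon of the ketene unit to the aldehyde oxygen. C2-C5 rises to a double bond, O4-C2 drops to a single bond, C5-C10 drops to a single bond, and C8-O7 drops to a single bond. In the product, C8 is bonded to two ring oxygen atoms, O4 and O7, and is a stereocentre drawn as one configuration. C10 is the carbonyl carbon of an ester group whose single-bonded oxygen is O7. Both levels are run on one set of geometries, from B3LYP-D3(BJ)/def2-SVP; each reaction energy is taken between the separate, relaxed molecules of the two sides; the energies are electronic, in the gas phase. The reaction energy of this step is -29.4 kcal/mol at B3LYP/def2-SVP, -34.3 kcal/mol at B3LYP-D3(BJ)/def2-SVP; the shift is -4.9 kcal/mol. In this class, with 473 steps counted, the same change of level shifts the reaction energy by -6.1 kcal/mol in the median, by -7.6 kcal/mol to -4.3 kcal/mol in eight of ten; this step is among those counted and lies inside that span. For a further step of this class, take 6.1 kcal/mol off the value at B3LYP/def2-SVP, and the result estimates its reaction energy at B3LYP-D3(BJ)/def2-SVP, with a margin of 1.8 kcal/mol, as far as that span reaches from the median; it is the shift's spread that the margin measures: how near either level comes to the true value is another matter. Worked on this step, -29.4 kcal/mol less 6.1 kcal/mol makes -35.5 kcal/mol, where B3LYP-D3(BJ)/def2-SVP gives -34.3 kcal/mol, 1.2 kcal/mol away, inside the margin.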